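`N#C[c:1]1[cH:4][cH:5]o[cH:9]1.N/C(=[O+]\[B-](Cl)(Cl)Cl)[CH:3]=[CH2:6]`

Two bonds have to be made here: C5-C6 forms and C9-C3 forms. Nothing on the list is cut outright. I write that down and then look at who brings what.

One molecule is `N#C[c:1]1[cH:4][cH:5]o[cH:9]1`. It is a five-membered ring with one oxygen, and the oxygen is joined to both C5 and C9. The cyano group stands on C1, and C1 is joined to C9. On the other side of the ring C4 links C1 to C5. The other molecule is `N/C(=[O+]\[B-](Cl)(Cl)Cl)[CH:3]=[CH2:6]`. It has a terminal methylene end, C6, doubly bonded to C3. C3 carries the amide carbon, whose oxygen holds the trichloroboron unit.

Now I check the product, `N#C[C:1]1=[CH:4][C@@H:5]2O[C@H:9]1[C@@H:3](/C(N)=[O+]/[B-](Cl)(Cl)Cl)[CH2:6]2`. C5 and C9 are still bridged by the oxygen. They are also bridged by C6 and C3 on one side and by C4 and C1 on the other. As drawn, C6-C3 drops to a single bond. C4-C1 rises to a double bond. The reacting atoms C5, C4, C1, C9, C3 and C6 form a ring of six atoms at the transition state, and the arrangement followed is the exo one, with the amide carbonyl group s-cis to the C6-C3 double bond and with boron anti.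

The two ends of the ring are not alike. C9 sits next to the carbon with the cyano group; C5 does not. The two ends of the alkene are not alike either. This leaves me with questions. Do the two new bonds change as a pair or in sequence? Where on the path is the transition state? How high is it?

Conventions, once, and then I move. For what I mean by the strength of a contact, by bond order is meant the Wiberg bond order in the IAO basis. For energies, the level is B3LYP-D3(BJ)/def2-SVP in the gas phase and the energies are given in electronic energy, unless something else is named; a barrier is counted from the complex of the two partners.

I start at the reactant end and look at the two carbon-carbon gaps. In the calculation, at 3% of the stretch of the path in which the bonds change the electronic energy at B3LYP-D3(BJ)/def2-SVP in the gas phase is 8.7 kcal/mol above the complex of the two partners, with C5-C6 at 2.60 Å (bond order 0.07), C9-C3 at 2.87 Å (0.03).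

Next I want the top of the path, with the same two gaps in view. There, at 52% of that stretch the energy is 24.3 kcal/mol, with C5-C6 at 1.86 Å (bond order 0.60), C9-C3 at 2.47 Å (0.25). On the location I commit: the transition state comes at 52% of the stretch of the path in which the bonds change, and judged by how far the bond changes have come, the transition state is central.

The height is the next thing to fix. The path's own top corresponds to a barrier of 24.3 kcal/mol in electronic energy above the complex of the two partners at B3LYP-D3(BJ)/def2-SVP in the gas phase. A single-point energy on the same geometries yields a barrier of 26.3 kcal/mol in electronic energy above the complex of the two partners at ωB97M-V/def2-TZVP//B3LYP-D3(BJ)/def2-SVP in the gas phase.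

Now I go on to the product end and look once more at the two contacts. Computed there, at 98% of the stretch of the path in which the bonds change the electronic energy at B3LYP-D3(BJ)/def2-SVP in the gas phase is 9.9 kcal/mol above the complex of the two partners, with C5-C6 at 1.58 Å (bond order 0.93), C9-C3 at 1.75 Å (0.80).

One question is still open, the sequence of the two new bonds. I take the midpoints of each. C5-C6 reaches half of its change at 45% of the stretch of the path in which the bonds change. C9-C3 reaches half of its change at 70% of that stretch. As for the shape of the whole event, along the path the bonds change in one stage. And for the sequence itself, along the path C5-C6 changes before C9-C3.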